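The forecaster reasoned that this step is the migration of a formyl group along a chain. Before the reasoning goes on, here is what the drawing shows. The starting material is `C/[C:1](=[CH:6]/[CH2:5][CH:7]=O)[N:9]=[C:4]=N` and the product is `[H]/N=[C:4]([CH:7]=O)/[N:9]=[C:1](/C)[CH:6]=[CH2:5]`. The aldehyde carbon C7 is attached to the methylene carbon C5 at the start. At the end it is attached to C4, the middle carbon of the cumulated unit. So C7-C5 breaks and C4-C7 forms. Between the two ends lies the chain of C5, C6, C1, N9 and C4. With C7 counted in, the reacting atoms form a ring of six.

The forecaster argued that six electrons moving around such a ring should make for an allowed shift. It reasoned that an acyl carbon should migrate with greater ease than a plain alkyl group would. To the forecaster the carbonyl group could lean on the chain while in transit, so that both partial bonds would stay long. The forecaster thought that C4 should welcome a new carbon substituent. It also expected the neighbouring alkene to weaken the bond at C5. From all this the forecaster expected a barrier that ordinary heating would overcome. The forecaster pictured the two partial bonds as roughly alike in length, and it expected the breaking one to be the longer of the two. The forecaster judged that the transition state would be central along the path.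

Now to the geometry of the saddle point. The calculation gives C4-C7 at 1.87 Å and C7-C5 at 1.94 Å at the transition state. For reference, the bond to be broken starts with a C7-C5 distance of 1.52 Å at the reactant end of the path, and the new bond settles at a C4-C7 distance of 1.53 Å at the product end of the path. The motion over the top belongs to a single imaginary frequency of 732i cm-1, and along the path the bonds change in one stage.

How far have the bonds changed at that point? A word on terms: by bond order is meant the Wiberg bond order in the IAO basis, by charge the IAO charge, at B3LYP-D3(BJ)/def2-SVP. The calculation finds a C4-C7 bond order of 0.49 at the transition state and a C7-C5 bond order of 0.50. Around the rest of the ring it gives a C6-C5 bond order of 1.32, a C1-C6 bond order of 1.38 and a C1-N9 bond order of 1.42. The remaining link of the chain has a C4-N9 bond order of 1.39. As an overall measure, on average the two forming and breaking bonds stand at 51% of their change in bond order.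

What does it cost to get there? On the convention: what follows is electronic energy at ωB97M-V/def2-TZVP on geometries from B3LYP-D3(BJ)/def2-SVP in the gas phase wherever nothing else is named, with each barrier counted from the minimum at the reactant end of the path. The calculation gives a barrier of 44.9 kcal/mol in electronic energy above the minimum at the reactant end of the path at ωB97M-V/def2-TZVP//B3LYP-D3(BJ)/def2-SVP in the gas phase. For the step as a whole it gives a reaction energy of 8.2 kcal/mol in electronic energy between the minima at the two ends of the path at ωB97M-V/def2-TZVP//B3LYP-D3(BJ)/def2-SVP in the gas phase.

That leaves the verdicts, item by item. On the position of the transition state: the blind forecast that the transition state would be central holds: the transition state is central. On the forming bond: the blind forecast of 2.08 Å for C4-C7 at the transition state came out 0.21 Å too long. On the breaking bond: the forecast of 2.18 Å for C7-C5 came out 0.24 Å too long. On the barrier: the blind forecast of 26.0 kcal/mol for the barrier in electronic energy above the minimum at the reactant end of the path at ωB97M-V/def2-TZVP//B3LYP-D3(BJ)/def2-SVP in the gas phase came out 18.9 kcal/mol too low.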